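Two bonds have to be made in `C/[N+:8]([O-:1])=[CH:3]/c1cccs1.C[C:9]1=[CH:4]C1>>C[N:8]1[O:1][C@:9]2(C)C[C@@H:4]2[C@H:3]1c1cccs1`: C3-C4 and O1-C9. Nothing has to be broken outright, but two double bonds are spent: C3-N8 drops to a single bond, and C4-C9 drops to a single bond.

Start with the nitrone. N8 carries a methyl group and a formal positive charge, O1 carries a formal negative charge, and C3 carries a thiophene ring and a hydrogen. The alkene is a three-membered carbon ring with a methyl group on one of its two alkene carbons. That carbon is C9, and its partner C4 carries a hydrogen. The third ring carbon is a methylene.

In the drawn product, a five-membered ring of one nitrogen, one oxygen and three carbons shares an edge with the three-membered ring. The new ring runs N8, O1, C9, C4, C3 and back to N8. O1 ends up bonded to N8 and C9. C3 ends up bonded to N8, C4, the thiophene ring and its hydrogen. C9 ends up bonded to O1, C4, its methyl group and the methylene carbon. The drawing fixes the configuration at C3, C4 and C9.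

The step drawn here, read from left to right, is a 1,3-dipolar cycloaddition of a nitrone to an alkene. The ring that holds the reacting double bond sits under the dipole's middle atom, and the group on that ring's reacting carbon points away from that atom.

What follows is electronic energy at B3LYP-D3(BJ)/def2-SVP in the gas phase, with each barrier counted from the complex of the two partners, wherever nothing else is named. The charges are IAO charges and the bond orders are of Wiberg's kind, in the IAO basis.

Where on the stretch in which the bonds change does the transition state lie? 41% of the stretch of the path in which the bonds change lies before the transition state.

How high does the path go? The path carries a barrier of 15.3 kcal/mol in electronic energy above the complex of the two partners at B3LYP-D3(BJ)/def2-SVP in the gas phase. Beside it stands a barrier of 17.0 kcal/mol in electronic energy above the complex of the two partners at ωB97M-V/def2-TZVP//B3LYP-D3(BJ)/def2-SVP in the gas phase.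

How far have the bond changes come at the transition state? Judged by how far the bond changes have come at the transition state, 32% on average (under 40% early, over 60% late), the transition state is early; the per cent of the stretch says where it lies on the way, which is another measure. The path has a single stage.

The atoms to watch on the path are C3 and C4 on one side of the forming ring, and O1 and C9 on the other. At 41% of the stretch of the path in which the bonds change, the electronic energy at B3LYP-D3(BJ)/def2-SVP in the gas phase is 15.3 kcal/mol above the complex of the two partners, with C3-C4 at 2.22 Å (bond order 0.33), O1-C9 at 2.14 Å (0.30).

Then look again at C3-C4 and O1-C9: at 74% of that stretch the energy is -1.2 kcal/mol, with C3-C4 at 1.80 Å (bond order 0.79), O1-C9 at 1.81 Å (0.68).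

At 74% of that stretch the path is not yet at its end: the energy there lies 32.4 kcal/mol above the minimum at the product end of the path. For the step as drawn, the calculation finds a reaction energy that comes to -33.6 kcal/mol in electronic energy between the minima at the two ends of the path at B3LYP-D3(BJ)/def2-SVP in the gas phase.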